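Question: how high is the barrier for the ring closure between `[CH2:8]=[N+:4](C)[N-:2]C(=O)OC` and `C[C:9]#[C:7]CC`, and how does the number differ from one level of theory to another?

Two bonds have to be made. C8-C9 forms between the methylene end of `COC(=O)[N-:2][N+:4](C)=[CH2:8]` and the methyl-bearing alkyne carbon of `CC[C:7]#[C:9]C`. N2-C7 forms between the negatively charged nitrogen, which carries the methyl ester of a carbamate, and the ethyl-bearing alkyne carbon. As drawn, C8-N4 drops to a single bond, and with that the formal charges on N4 and N2 vanish. The triple bond C9-C7 is drawn as a double bond on the product side. N2, N4, C8, C9 and C7 are then joined in a circle, so the product `CC[C:7]1=[C:9](C)[CH2:8][N:4](C)[N:2]1C(=O)OC` holds a ring of five atoms, with no formal charge left anywhere.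

The saddle point and the minima on both sides were optimised once, and every further level is a single point on those structures. What does the climb cost where the geometries were found? A convention is needed beforehand: the level is B3LYP-D3(BJ)/def2-SVP in the gas phase and the energies are given in electronic energy, unless something else is named; a barrier is counted from the separated molecules. For the geometry's own level the calculation finds a 3.6 kcal/mol barrier in electronic energy above the separated molecules at B3LYP-D3(BJ)/def2-SVP in the gas phase. The ring closure comes with a -66.7 kcal/mol reaction energy in electronic energy between the separate, relaxed molecules of the two sides at B3LYP-D3(BJ)/def2-SVP in the gas phase.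

What does the other basis set with that functional give? The single points yield a 3.3 kcal/mol barrier in electronic energy above the separated molecules at B3LYP-D3(BJ)/6-31G(d)//B3LYP-D3(BJ)/def2-SVP in the gas phase. As for the shift, set against B3LYP-D3(BJ)/def2-SVP, B3LYP-D3(BJ)/6-31G(d)//B3LYP-D3(BJ)/def2-SVP moves the barrier, counted from the separated molecules, by 0.3 kcal/mol, which counts as about the same, both in electronic energy in the gas phase. The two sides are separated by a -66.2 kcal/mol reaction energy in electronic energy between the separate, relaxed molecules of the two sides at B3LYP-D3(BJ)/6-31G(d)//B3LYP-D3(BJ)/def2-SVP in the gas phase.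

Next come the two levels of the other family, both with the triple-zeta basis set. What does each make of this saddle point? One of them returns an 8.8 kcal/mol barrier in electronic energy above the separated molecules at ωB97M-V/def2-TZVP//B3LYP-D3(BJ)/def2-SVP in the gas phase. Here, set against B3LYP-D3(BJ)/def2-SVP, ωB97M-V/def2-TZVP//B3LYP-D3(BJ)/def2-SVP raises the barrier, counted from the separated molecules, by 5.2 kcal/mol, both in electronic energy in the gas phase. Its value for the whole step is a -65.6 kcal/mol reaction energy in electronic energy between the separate, relaxed molecules of the two sides at ωB97M-V/def2-TZVP//B3LYP-D3(BJ)/def2-SVP in the gas phase.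

The remaining level puts the saddle point at a 10.4 kcal/mol barrier in electronic energy above the separated molecules at ωB97X-D/def2-TZVP//B3LYP-D3(BJ)/def2-SVP in the gas phase. For the whole step it has a -64.7 kcal/mol reaction energy in electronic energy between the separate, relaxed molecules of the two sides at ωB97X-D/def2-TZVP//B3LYP-D3(BJ)/def2-SVP in the gas phase. Finally, set against B3LYP-D3(BJ)/def2-SVP, ωB97X-D/def2-TZVP//B3LYP-D3(BJ)/def2-SVP raises the barrier, counted from the separated molecules, by 6.8 kcal/mol, both in electronic energy in the gas phase.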